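`O=[S:8]1(=O)[CH2:6][CH:5]=[CH:2][CH:7]=[C:3](c2ccccc2Cl)[CH2:1]1`

C6-S8 and C1-S8 are the two bonds to break in `O=[S:8]1(=O)[CH2:6][CH:5]=[CH:2][CH:7]=[C:3](c2ccccc2Cl)[CH2:1]1>>O=[S:8]=O.Clc1ccccc1[C:3](/[CH:7]=[CH:2]\[CH:5]=[CH2:6])=[CH2:1]`. As drawn, from left to right, this step is a cheletropic loss of sulfur dioxide from a 2,7-dihydrothiepine 1,1-dioxide to a hexa-1,3,5-triene whose middle double bond is cis along the chain.

On the left stands a single molecule, a seven-membered ring that runs from the sulfur S8 through C6, C5, C2, C7, C3 and C1 and back to S8. S8 carries two oxygens. On the right stand two molecules: sulfur dioxide, made up of S8 and those two oxygens, and an open chain of six carbons with C6 and C1 as its ends. Both breaking bonds tie S8 to a methylene carbon, and each of those carbons ends up as a methylene end of the chain.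

No pair of atoms that is apart on the left is joined on the right, so the new bonds in the drawing are new double bonds between carbons already connected. C6-C5 rises to a double bond, and so do C2-C7 and C3-C1. C5-C2 drops to a single bond, and C7-C3 drops to a single bond.

The two methylene ends differ in what lies next to them. C1 is attached to C3, which bears a chlorophenyl group with the chlorine ortho to the ring carbon bonded to C3. C6 is attached to C5, which carries one hydrogen, as do C2 and C7.

Each reaction energy is the difference between the separate, relaxed molecules of the two sides: what the product side has, less what the reactant side has; the class is one in which one molecule becomes two; energies, geometries and harmonic frequencies alike come from B3LYP-D3(BJ)/def2-SVP, gas phase; 298.15 K, every species an ideal gas at 1 atm. This step's reaction energy: 14.4 kcal/mol in electronic energy, -3.2 kcal/mol in free energy; the correction is -17.6 kcal/mol. One molecule ends as two, so vibration has turned into free motion: the entropy term alone comes to -14.8 kcal/mol; beside the entropy term stands -2.8 kcal/mol of zero-point energy and thermal enthalpy. Taking every class together, over 8,144 computed steps in which one molecule becomes two, none larger than 24 non-hydrogen atoms, the middle one of the corrections is -15.1 kcal/mol; four in five stay between -17.1 kcal/mol and -13.3 kcal/mol; without a class to go by, the estimate is the electronic reaction energy less 15.1 kcal/mol, give or take 2.0 kcal/mol. That margin comes from the steps counted, most of which lose a small molecule, and does not hold for every class: many steps that split a molecule take off about 18 kcal/mol. For the 137 steps counted in this class alone the correction has a median of -18.0 kcal/mol and spans -18.7 kcal/mol to -17.6 kcal/mol in four cases of five; the step told here stands at the upper end of that range. The class's rule gives a further step's reaction energy in free energy as its electronic reaction energy less 18.0 kcal/mol, give or take 0.7 kcal/mol (how far that range reaches from its median); a margin here is on the correction alone, not on the reaction energy's own accuracy. On this step, by the count of molecules alone, 14.4 kcal/mol less 15.1 kcal/mol gives -0.7 kcal/mol, 2.5 kcal/mol from the computed -3.2 kcal/mol: outside the count's margin of 2.0 kcal/mol. With the class known, 14.4 kcal/mol less 18.0 kcal/mol comes to -3.6 kcal/mol, which leaves 0.4 kcal/mol to the computed -3.2 kcal/mol, inside the class's margin of 0.7 kcal/mol; here the class's rule comes nearer. This step's electronic reaction energy is better taken from ωB97M-V/def2-TZVP, which on the same geometries gives +22.3 kcal/mol. In free energy that makes +4.7 kcal/mol, which is uphill, not downhill.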